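Start with the groups, and read them off the drawing: `CC(C)(C)/[CH:2]=[CH:1]/[O:6][CH2:4]/[CH:3]=[CH:7]/C>>CC(C)(C)[C@@H:2]([C@H:7](C)[CH:3]=[CH2:4])[CH:1]=[O:6]`. On the left you have a tert-butyl group on C2, and C2 is joined by a double bond to C1, which carries one hydrogen and O6. What does O6 link? It is an ether oxygen, and on its other side stands the methylene carbon C4. Then comes C3, and C3 is joined by a double bond to C7, which carries a methyl group. So you are looking at an open chain of six atoms, C2, C1, O6, C4, C3 and C7, with a double bond at each end. Both double bonds are drawn trans, and the two carbons with the substituents, C2 and C7, are the two ends of the chain.

Now turn to the right-hand side. What has become of those two ends? C2-C7 forms, and the carbon with the tert-butyl group is now the neighbour of the carbon with the methyl group. O6-C4 breaks, and the ether is gone. What do you find at C1? C1-O6 rises to a double bond, and C1 is now an aldehyde carbon. C4-C3 rises to a double bond, and C4 is now the methylene end of a terminal alkene. C2-C1 drops to a single bond, and C3-C7 drops to a single bond. The product has two stereocentres side by side, C2 and C7, and the reactant has none.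

All six bonds change in the same step. Its saddle point is a chair: the reacting atoms form a ring of six atoms, and going round it you meet C1, C2, C7, C3, C4 and O6. How high is that saddle point?

Each number in a solvent rests on single points at the gas-phase geometries, in electronic energy at B3LYP-D3(BJ)/def2-SVP, and is set against the gas phase; the barrier is counted from the minimum at the reactant end of the path; up to 0.5 kcal/mol counts as about the same. The calculation arrives at a barrier of 28.7 kcal/mol in the gas phase. In the conductor-like model acetonitrile lowers the barrier by 1.5 kcal/mol and toluene lowers it by 0.8 kcal/mol. In SMD acetonitrile lowers the barrier by 0.6 kcal/mol and toluene leaves it unchanged to the tenth of a kcal/mol: the second counts as about the same as in the gas phase. For acetonitrile SMD leaves the barrier 0.9 kcal/mol above the conductor-like model's, the larger of the two gaps between the models. By charge is meant the IAO charge. The labelled atoms are C1, C2, C3, C4, O6 and C7 as drawn, and at them C2-C7 forms, O6-C4 breaks, C1-O6 rises to a double bond, C4-C3 rises to a double bond, C2-C1 drops to a single bond and C3-C7 drops to a single bond. At the transition state the labelled atoms bear 0.24 e more charge, signs aside, than at the reactant end of the path. Take 100 steps computed alike whose labelled atoms bear over 0.10 e more charge, signs aside, at the transition state: acetonitrile in the conductor-like model lowers the barrier in 64 of them, leaves it about the same in 21 and raises it in 15; this step is among the 64 with the lower barrier; in SMD acetonitrile lowers this step's barrier.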